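I start with what is drawn: `N[CH:5](O)[O:9][CH:1]=O`. C5 carries four things: an amino group, a hydroxyl group, the hydrogen H5 and the oxygen O9. O9 is the bridge. On its other side sits C1, a formyl carbon with its own hydrogen and its own doubly bonded oxygen. I read the molecule as a formate ester hanging on a carbon that also bears nitrogen and oxygen.

Now the products: `N[C:5](O)=[O:9]` and `O=[CH2:1]`. H5 ends up on C1. I go through the bonds one at a time. C5-H5 breaks. C1-H5 forms. C1-O9 breaks, and the molecule falls into two fragments. C5-O9 rises to a double bond. I commit to that bookkeeping: one hydrogen hops across the bridge, and the bridge opens on the formyl side.

Which atoms have to meet at the saddle point? C5, H5, C1 and O9. There the reacting atoms form a ring of four atoms. The saddle point and the minima on both sides of it were optimised at B3LYP-D3(BJ)/def2-SVP. Every other level I look at is a single point on those structures.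

What is open? How high is the climb for this hydrogen hop? What does the step give back at its end? And how does the number differ when the level is changed?

I need a convention before any energy: energies are given in electronic energy at B3LYP-D3(BJ)/def2-SVP in the gas phase, unless something else is named, and a barrier is counted from the minimum at the reactant end of the path.

I take the geometry's own level as my starting point. For the hop the computation yields a 54.6 kcal/mol barrier in electronic energy above the minimum at the reactant end of the path at B3LYP-D3(BJ)/def2-SVP in the gas phase. The two ends of the path are linked by a reaction energy of -7.5 kcal/mol in electronic energy between the minima at the two ends of the path at B3LYP-D3(BJ)/def2-SVP in the gas phase.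

Next level, by name. Here the single points give a 57.8 kcal/mol barrier in electronic energy above the minimum at the reactant end of the path at M06-2X/def2-TZVP//B3LYP-D3(BJ)/def2-SVP in the gas phase. Against my starting point, in electronic energy in the gas phase, the change from B3LYP-D3(BJ)/def2-SVP to M06-2X/def2-TZVP//B3LYP-D3(BJ)/def2-SVP raises the barrier, counted from the minimum at the reactant end of the path, by 3.2 kcal/mol. The end-to-end balance appears as a reaction energy of -3.0 kcal/mol in electronic energy between the minima at the two ends of the path at M06-2X/def2-TZVP//B3LYP-D3(BJ)/def2-SVP in the gas phase.

One level remains. It returns a 56.6 kcal/mol barrier in electronic energy above the minimum at the reactant end of the path at ωB97M-V/def2-TZVP//B3LYP-D3(BJ)/def2-SVP in the gas phase. The step closes with a reaction energy of -4.5 kcal/mol in electronic energy between the minima at the two ends of the path at ωB97M-V/def2-TZVP//B3LYP-D3(BJ)/def2-SVP in the gas phase. As for the shift, in electronic energy in the gas phase, the change from B3LYP-D3(BJ)/def2-SVP to ωB97M-V/def2-TZVP//B3LYP-D3(BJ)/def2-SVP raises the barrier, counted from the minimum at the reactant end of the path, by 2.0 kcal/mol.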